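Let us start with what is drawn. The first molecule, `[CH2:8]=[CH:7][C:3](=[CH2:4])OC(C)=O`, has four carbons in a row, C4, C3, C7 and C8, with an acetoxy group on C3 and methylene ends at C4 and C8. The second, `N#C/[CH:1]=[CH:5]/Cl`, has a double bond between C1 and C5, with a cyano group on C1 and a chlorine on C5, on opposite sides. In the product `CC(=O)O[C:3]1=[CH:7][CH2:8][C@@H:1](C#N)[C@H:5](Cl)[CH2:4]1` a six-membered ring is closed. C8-C1 forms and C4-C5 forms. C8-C7 drops to a single bond, C3-C4 drops to a single bond, C1-C5 drops to a single bond, and C7-C3 rises to a double bond. The calculated saddle point is the exo one, and its reacting atoms form a ring of six.

How high is the climb, judged from the drawing alone? The forecaster reasoned that the oxygen substituent on C3 pushes electron density into the four-carbon unit, and that the cyano group makes its partner a good acceptor. It reasoned that this pairing keeps the barrier moderate, with some cost expected for bringing the four carbons into the cisoid form. For the reaction energy the forecaster argued that two pi bonds are traded for two sigma bonds. It thought that the enol ester and the cyano group would give up little conjugation along the way.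

Now we need a convention: unless something else is named, an energy here is an electronic energy at ωB97M-V/def2-TZVP on geometries from B3LYP-D3(BJ)/def2-SVP in the gas phase, and a barrier is counted from the separated molecules. For this saddle point we write down a barrier of 19.4 kcal/mol in electronic energy above the separated molecules at ωB97M-V/def2-TZVP//B3LYP-D3(BJ)/def2-SVP in the gas phase. The blind forecast of 18.5 kcal/mol for the barrier in electronic energy above the separated molecules at ωB97M-V/def2-TZVP//B3LYP-D3(BJ)/def2-SVP in the gas phase lies 0.9 kcal/mol under the calculated value and counts as a hit. On the other side of the hill, the blind forecast of -38.0 kcal/mol for the reaction energy in electronic energy between the separate, relaxed molecules of the two sides at ωB97M-V/def2-TZVP//B3LYP-D3(BJ)/def2-SVP in the gas phase lies 11.9 kcal/mol over the calculated value.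

That number is only one reading of the same saddle point, and we walk through the others. With the vibrational ground level included, going from electronic energy to electronic energy with zero-point energy at B3LYP-D3(BJ)/def2-SVP in the gas phase raises the barrier, counted from the separated molecules, by 1.5 kcal/mol. Next, going from electronic energy to enthalpy at B3LYP-D3(BJ)/def2-SVP in the gas phase moves the barrier, counted from the separated molecules, by 0.7 kcal/mol, which counts as about the same. The free energy of activation is the free energy of the saddle point minus that of the starting molecules, thermal and entropic terms included, at a chosen temperature and standard state. On the whiteboard that entry is a barrier of 34.4 kcal/mol in free energy (harmonic, 1 atm) above the separated molecules at ωB97M-V/def2-TZVP//B3LYP-D3(BJ)/def2-SVP in the gas phase. Treating the softest vibrations differently, we get a barrier of 35.0 kcal/mol in free energy (low modes after Grimme, 1 atm) above the separated molecules at ωB97M-V/def2-TZVP//B3LYP-D3(BJ)/def2-SVP in the gas phase. Changing the standard state with the harmonic treatment leaves us with a barrier of 32.5 kcal/mol in free energy (harmonic, 1 M) above the separated molecules at ωB97M-V/def2-TZVP//B3LYP-D3(BJ)/def2-SVP in the gas phase. With both changes made, the entry is a barrier of 33.1 kcal/mol in free energy (low modes after Grimme, 1 M) above the separated molecules at ωB97M-V/def2-TZVP//B3LYP-D3(BJ)/def2-SVP in the gas phase.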